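To get from left to right in `CC(C)(C)/[CH:3]=[CH:2]/[CH2:9][S@@+:4](C)[CH2-:8]>>CC(C)(C)[C@@H:3]([CH2:8][S:4]C)[CH:2]=[CH2:9]`, you have to make C3-C8 and break C9-S4. As drawn, from left to right, this step is a [2,3]-sigmatropic rearrangement of an allylic sulfonium or ammonium ylide.

Let us read the left side. S4 carries the positive charge and holds three carbons: a methyl group, C8 and C9. C8 is the methylene carbon with the negative charge. C9 is bonded to C2, and C2 is double-bonded to C3, which bears the tert-butyl group. What happens to that double bond? On the right, C3-C2 drops to a single bond and C2-C9 rises to a double bond. S4 ends up neutral, holding its methyl group and C8. In the transition state, the reacting atoms C3, C2, C9, S4 and C8 form a ring of five atoms.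

So what do you want to know about this step? How high is its barrier? From which point do you count it? And how does that number change with the level of theory?

Let us take the height. What follows is electronic energy at ωB97M-V/def2-TZVP on geometries from B3LYP-D3(BJ)/def2-SVP in the gas phase, with each barrier counted from the reactant at its lowest located minimum, wherever nothing else is named. For this rearrangement, the calculation finds a 7.9 kcal/mol barrier above the reactant at its lowest located minimum, in electronic energy at ωB97M-V/def2-TZVP//B3LYP-D3(BJ)/def2-SVP in the gas phase.

Now the starting point. How many molecules stand on the left of the arrow? One, so the count runs from that molecule. The path through the saddle point begins in a minimum of its own, and counting from there you get a 7.9 kcal/mol barrier above the minimum at the reactant end of the path, in electronic energy at ωB97M-V/def2-TZVP//B3LYP-D3(BJ)/def2-SVP in the gas phase.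

Next, keep the geometries and change the method. What do you see? On the geometries optimised at B3LYP-D3(BJ)/def2-SVP, the saddle point's and those of the minima on both sides, the barrier in electronic energy above the reactant at its lowest located minimum in the gas phase comes to 1.9 kcal/mol at B3LYP-D3(BJ)/def2-SVP, 3.9 kcal/mol at B3LYP-D3(BJ)/def2-TZVP, 6.8 kcal/mol at M06-2X/def2-TZVP and 7.9 kcal/mol at ωB97M-V/def2-TZVP.

How far does each of the others stand from the level that produced the geometries? Take them one at a time. With B3LYP-D3(BJ)/def2-SVP as the reference, B3LYP-D3(BJ)/def2-TZVP//B3LYP-D3(BJ)/def2-SVP gives a barrier, counted from the reactant at its lowest located minimum, that is 2.0 kcal/mol higher, in electronic energy in the gas phase. With B3LYP-D3(BJ)/def2-SVP as the reference, M06-2X/def2-TZVP//B3LYP-D3(BJ)/def2-SVP gives a barrier, counted from the reactant at its lowest located minimum, that is 4.9 kcal/mol higher, in electronic energy in the gas phase.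

Where does the step lead? It arrives at `[CH2:9]=[CH:2][C@H:3]([CH2:8][S:4]C)C(C)(C)C`, where C3 is bonded to C8 and C2 is double-bonded to C9. The step shows a reaction energy that comes to -50.6 kcal/mol between the minima at the two ends of the path, in electronic energy at ωB97M-V/def2-TZVP//B3LYP-D3(BJ)/def2-SVP in the gas phase. It also shows a reaction energy that comes to -52.1 kcal/mol between the minima at the two ends of the path, in electronic energy at B3LYP-D3(BJ)/def2-SVP in the gas phase.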